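Begin at the reactant end of the path, where the molecule is still whole: `Brc1ccc([S@:5]([S:8][CH3:9])=[O:4])cc1`. S5 carries three things: the ring with the bromine, the oxygen O4 and the second sulfur S8. S8 in turn carries the methyl carbon C9, and one of the hydrogens on C9 is named H9. The bromine stands on the ring across from S5, and as drawn none of the bonds to the ring changes. No reagent or base appears anywhere in the drawing: one molecule goes in and two come out. The step as drawn is `Brc1ccc([S@:5]([S:8][CH3:9])=[O:4])cc1>>[CH2:9]=[S:8].Brc1ccc([S:5][OH:4])cc1`. As drawn, from left to right, this step is a syn elimination of a thiosulfinate over five centres, giving a thiocarbonyl compound and a sulfenic acid.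

The bookkeeping can be read straight off the drawing. H9-O4 forms, H9-C9 breaks and S8-S5 breaks. C9-S8 rises to a double bond in the thiocarbonyl compound, and S5-O4 drops to a single bond. S5 ends up with two neighbours, the ring carbon and O4, and O4 now holds the former H9. What the drawing leaves open is the height of the climb, the place of its top and the way the bonds share out the work.

Two ground rules for the numbers come next. What follows is electronic energy at B3LYP-D3(BJ)/def2-SVP in the gas phase, with each barrier counted from the minimum at the reactant end of the path, wherever nothing else is named. The bond orders are of Wiberg's kind, in the IAO basis. The atoms to watch are H9, O4 and C9, and with them S8 and S5. 23% into the stretch of the path in which the bonds change, the electronic energy at B3LYP-D3(BJ)/def2-SVP in the gas phase stands at 4.7 kcal/mol above the minimum at the reactant end of the path; H9-O4 is 1.83 Å long (bond order 0.08), H9-C9 is 1.12 Å long (0.87), S8-S5 is 2.43 Å long (0.63).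

Where on the way does the transition state lie? 59% of the stretch of the path in which the bonds change lies before the transition state. How high does it stand? The calculation gives an 18.3 kcal/mol barrier at B3LYP-D3(BJ)/def2-SVP in the gas phase, in electronic energy, above the minimum at the reactant end of the path. Beside it stands a 29.9 kcal/mol barrier at ωB97M-V/def2-TZVP//B3LYP-D3(BJ)/def2-SVP in the gas phase, in electronic energy, above the minimum at the reactant end of the path.

How far have the three bonds come at that point? At the transition state the three forming and breaking bonds stand, on average, at 59% of their change in bond order; under 40% counts as early and over 60% as late, so it is central; the per cent of the stretch measures something else, the place on the way. H9-O4, H9-C9 and S8-S5 are about equally far along at the transition state.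

Then the hydrogen itself. Does H9 let go of C9 and only then land on O4, or do the two bonds change together? Along the path H9-C9 and H9-O4 change together.

Now go on along the path and look again at H9 and O4, and at S8 with S5. 75% into the stretch of the path in which the bonds change, the electronic energy at B3LYP-D3(BJ)/def2-SVP in the gas phase stands at 15.6 kcal/mol above the minimum at the reactant end of the path; H9-O4 is 1.02 Å long (bond order 0.71), H9-C9 is 1.71 Å long (0.16), S8-S5 is 2.67 Å long (0.25). The point at 75% of that stretch is not the path's end: its energy stands 2.6 kcal/mol above the minimum at the product end of the path. The whole step comes out with a reaction energy of 13.0 kcal/mol at B3LYP-D3(BJ)/def2-SVP in the gas phase, in electronic energy, between the minima at the two ends of the path. Oxidised sulfur needs a larger basis than def2-SVP. On the same geometries the more reliable ωB97M-V/def2-TZVP gives this step a reaction energy of +22.8 kcal/mol.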